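Look at the reactant as drawn, `C=C(C)[N:2]([NH2:4])[CH:1](C)[O:8]C`, and take stock of what sits where. N2 is the hub: it bears an isopropenyl group, the amino nitrogen N4 and the carbon C1. C1 in turn carries a methyl group, one hydrogen and the methoxy oxygen O8. N4 holds two hydrogens, and one of them is H4.

Which bonds have to change? Compare the two sides of `C=C(C)[N:2]([NH2:4])[CH:1](C)[O:8]C>>[H]/[N:4]=[N+:2](\C(=C)C)[CH-:1]C.C[OH:8]`. On the product side you find methanol, `C[OH:8]`, so C1-O8 breaks, N4-H4 breaks and O8-H4 forms. What remains is `[H]/[N:4]=[N+:2](\C(=C)C)[CH-:1]C`, drawn with a double bond between N4 and N2, a positive formal charge on N2 and a negative one on C1. Count the reacting atoms H4, N4, N2, C1 and O8, and you have a ring of five at the saddle point.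

What would you expect from the structures alone? A forecaster who saw no number reasoned that the lone pair on N2 should push the methoxy group out. It reasoned that this help should make the stretching of the carbon-oxygen bond easy, so that this bond should be long at the transition state. The forecaster thought that the departing oxygen would become basic enough to take the hydrogen only once it had largely detached, so the bond from N4 to H4 was expected to be stretched only moderately. By share of change in bond order, the forecaster expected the carbon-oxygen bond to be the further advanced of these two. On the energy, the forecaster argued that a five-membered ring should make the hydrogen transfer awkward. It reasoned also that the charge separation would have nothing around it to stabilise it, and that the product dipole should lie high above the reactant.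

Now the saddle point itself. How long are the three bonds there? The calculation gives lengths of 1.60 Å for O8-H4 and 2.53 Å for C1-O8 and 1.09 Å for N4-H4 at the transition state. On the carbon-oxygen length: the forecast of 2.05 Å for C1-O8 is 0.48 Å shorter than the calculated value. On the nitrogen-hydrogen length: the forecast of 1.20 Å for N4-H4 is 0.11 Å longer than the calculated value and counts as a hit.

How far has each bond come? A word on the yardstick: bond orders are Wiberg bond orders in the IAO basis and charges are IAO charges, at B3LYP-D3(BJ)/def2-SVP on the data set's geometries. On the breaking carbon-oxygen bond the calculation says that C1-O8 has made 83% of its change in bond order at the transition state. For the two bonds to the hydrogen, N4-H4 has made 23% of its change in bond order, and O8-H4 has made 23% of its change in bond order. On the two breaking bonds: the blind forecast that C1-O8 would be further along than N4-H4 at the transition state holds: at the transition state, N4-H4 is less advanced than C1-O8. What about the bond between C1 and N2, which is drawn single on both sides? The calculation gives a C1-N2 bond order of 1.57 at the transition state. Where does the charge sit? The calculation puts -0.72 e on O8 and 0.10 e on C1. Averaged over the ring, the three forming and breaking bonds have made 43% of their change in bond order on average, and the transition state is central.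

Only now do you need energies, and with them a convention: the level is B3LYP-D3/TZVP in the gas phase and the energies are given in electronic energy, unless something else is named; a barrier is counted from the reactant as the data set optimised it on its own. The RGD1 data set reports no path followed from this saddle point at a DFT level; it assigned the saddle point to this reaction with a trained classifier; the energies, at B3LYP-D3/TZVP, are the set's own, and the bond orders and charges are ours, at B3LYP-D3(BJ)/def2-SVP on the set's geometries. How high is the climb? The calculation gives a barrier of 44.7 kcal/mol in electronic energy at B3LYP-D3/TZVP in the gas phase (above the reactant as the data set optimised it on its own). On that height: the blind forecast of 38.0 kcal/mol for the barrier in electronic energy at B3LYP-D3/TZVP in the gas phase (above the reactant as the data set optimised it on its own) lies 6.7 kcal/mol under the calculated value. How do the two sides compare? The calculation gives a reaction energy of 32.1 kcal/mol in electronic energy at B3LYP-D3/TZVP in the gas phase (between the molecules of the two sides, each as the data set optimised it on its own). And the way back? For the addition of methanol to the dipole the calculation gives a reverse barrier in electronic energy at B3LYP-D3/TZVP in the gas phase (above the separate products, each as the data set optimised it on its own) that comes to 12.6 kcal/mol.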